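`CC(=O)[CH:3]=[N+:2]=[N-:6].C[N:9]=[CH2:4]`

Five atoms make up the ring in which the bonds change: C3, N2 and N6 come from the diazo compound, C4 and N9 from the imine. The step as drawn is `CC(=O)[CH:3]=[N+:2]=[N-:6].C[N:9]=[CH2:4]>>CC(=O)[C@H:3]1[N:2]=[N:6][N:9](C)[CH2:4]1`. As drawn, from left to right, this step is a 1,3-dipolar cycloaddition of a diazo compound to an imine.

In the diazo compound, C3 carries one hydrogen and the acetyl group, and a double bond joins it to N2. N2 bears the positive formal charge and N6, the outer nitrogen, the negative one. In the imine, N9 carries a methyl group, and a double bond joins it to C4, a methylene end. Closing the ring takes two new bonds, C3-C4 and N6-N9. C3-N2 drops to a single bond, and C4-N9 drops to a single bond. N2-N6 is drawn double on both sides of the arrow. In the five-membered ring of the product, N2 sits between C3 and N6, and N9 sits between N6 and C4, with the methyl group still on N9 and the acetyl group still on C3.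

By convention here, barriers are counted from the complex of the two partners; unless something else is named they are given in electronic energy, in the gas phase, at B3LYP-D3(BJ)/def2-SVP. Likewise, the bond orders are of Wiberg's kind, in the IAO basis and the charges are IAO charges.

Along the path from the reactant end, the pairs to look at are C3 with C4 and N6 with N9. 3% into the stretch of the path in which the bonds change, the electronic energy at B3LYP-D3(BJ)/def2-SVP in the gas phase stands at 12.5 kcal/mol above the complex of the two partners; C3-C4 is 2.56 Å long (bond order 0.07), N6-N9 is 2.47 Å long (0.05).

Where along the stretch does the transition state lie? The transition state comes at 39% of the stretch of the path in which the bonds change.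

How far have the bond changes come there? Judged by how far the bond changes have come at the transition state, 39% on average (under 40% early, over 60% late), the transition state is early; the per cent of the stretch says where it lies on the way, which is another measure. The shape at the transition state is s-cis: the non-reacting carbonyl group on C3 has its oxygen on the same side of its bond to C3 as the double bond C3-N2.

How high does the transition state stand? The calculation gives a 26.5 kcal/mol barrier in electronic energy above the complex of the two partners at B3LYP-D3(BJ)/def2-SVP in the gas phase. Beside it stands a 28.0 kcal/mol barrier in electronic energy above the complex of the two partners at ωB97M-V/def2-TZVP//B3LYP-D3(BJ)/def2-SVP in the gas phase. The path runs in one stage.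

Then the same pairs, C3 with C4 and N6 with N9, come up again. 77% into the stretch of the path in which the bonds change, the electronic energy at B3LYP-D3(BJ)/def2-SVP in the gas phase stands at 3.1 kcal/mol above the complex of the two partners; C3-C4 is 1.58 Å long (bond order 0.94), N6-N9 is 1.63 Å long (0.89). The point at 77% of that stretch is not the path's end: its energy stands 19.6 kcal/mol above the minimum at the product end of the path. The step has a reaction energy in electronic energy between the minima at the two ends of the path at B3LYP-D3(BJ)/def2-SVP in the gas phase that comes to -16.5 kcal/mol.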